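Two methoxy groups, a furan ring and a ketone oxygen are what `CO[C:9]1=[C:1](OC)[C@H:5](c2ccoc2)[C:3]1=O` carries on its reacting carbons. C9 and C1 are the two ends of a carbon-carbon double bond, and each of them bears one methoxy group through that group's oxygen. C5, next to C1, is a saturated carbon with one hydrogen and the furan ring, which is attached through the position beta to the furan oxygen. C5 is also the one stereogenic centre of the molecule as drawn. C3, joined to both C5 and C9, is the carbonyl carbon. The carbocycle is four-membered, and the furan ring hangs from it as a substituent.

The step takes the carbocycle apart. C3-C5 breaks, and no new sigma connection appears anywhere in the molecule. C3-C9 rises to a double bond, C1-C5 rises to a double bond, and C9-C1 drops to a single bond. The four former ring carbons now make an open chain, in the order C3, C9, C1, C5, and the product is `CO[C:9](/[C:1](OC)=[CH:5]\c1ccoc1)=[C:3]=O`, an isomer of the reactant. C3 ends as the central carbon of a cumulated carbon-carbon-oxygen unit and bears no substituent of its own. The methoxy group on C9 stays on C9, directly beside that cumulated unit. The methoxy group on C1 stays on C1, which is now a doubly bonded carbon of the chain. C5 keeps its hydrogen and the furan ring, and the furan ring itself is drawn unchanged. The stereogenic centre at C5 has gone as drawn, and in its place stands a double bond drawn with the furan ring on the same side as C9.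

59 reactions that we have computed ourselves make up a card of this reaction's class: each, as drawn, an electrocyclic ring opening of a cyclobutenone to a vinylketene, each with a path that joins its two ends; all of them are computed here along the path that forms the new stereogenic double bond in the (E) form, and have an aryl or hetaryl group as their varied group. A barrier counts from the minimum at the reactant end of the path; all energies are electronic, at ωB97M-V/def2-TZVP//B3LYP-D3(BJ)/def2-SVP in the gas phase. The card's median barrier is 29.2 kcal/mol, and eight of ten of its barriers lie between 24.1 kcal/mol and 37.2 kcal/mol. The card's test on itself: each member is left out in turn and given the median of the others; the mean absolute error is 4.5 kcal/mol, and 20% of the estimates lie within two kcal/mol. Left out in its turn, this reaction is given 29.1 kcal/mol. The barrier from the calculation itself is 30.8 kcal/mol. Among the card's barriers this one lies inside the span that holds eight of ten. The estimate came out 1.7 kcal/mol too low, a miss smaller than the card's mean error of 4.5 kcal/mol. At the saddle point, C3-C5 measures 2.11 Å to 2.17 Å in eight of ten of the card's reactions, 2.13 Å by the card's estimate and 2.25 Å in the calculation. As judged by how far its bonds have changed, the saddle point is late.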